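Look at what sits on the reacting atoms in `C[C:3]1=[CH:9]C[CH:2]=[CH:8]1.c1coc([CH:1]=[O:4])n1>>C[C:3]1=[CH:8][C@H:2]2C[C@@H:9]1[O:4][C@H:1]2c1ncco1`. On the left you have a five-membered carbon ring. Its diene runs C2, C8, C3, C9, with a methyl group on C3, and a methylene group links the two diene ends, C2 and C9. Now the aldehyde: C1 carries one hydrogen and a five-membered ring holding one oxygen and one nitrogen, and O4 is the carbonyl oxygen. What must change? The bond C2-C1 forms and the bond C9-O4 forms, so two bonds form and a new six-membered ring closes. C1-O4 drops to a single bond, C2-C8 drops to a single bond, C3-C9 drops to a single bond, and C8-C3 rises to a double bond.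

The step drawn here, read from left to right, is a hetero-Diels-Alder reaction of a diene with a heterodienophile.

So how high is the barrier of this step? And when you say "the barrier", which number do you mean? One saddle point can carry several numbers, all correct, so let us walk through them. Here the level is ωB97M-V/def2-TZVP//B3LYP-D3(BJ)/def2-SVP in the gas phase, energies are told in electronic energy and a barrier is measured from the separated molecules, save where something else is named. For the bare electronic energy, the calculation finds a 16.4 kcal/mol barrier at ωB97M-V/def2-TZVP//B3LYP-D3(BJ)/def2-SVP in the gas phase, in electronic energy, above the separated molecules.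

What is the next kind of energy along the way? Next comes an 18.2 kcal/mol barrier at ωB97M-V/def2-TZVP//B3LYP-D3(BJ)/def2-SVP in the gas phase, in electronic energy with zero-point energy, above the separated molecules. Then you reach a 17.5 kcal/mol barrier at ωB97M-V/def2-TZVP//B3LYP-D3(BJ)/def2-SVP in the gas phase, in enthalpy, above the separated molecules.

And the free energy? Here you meet a 31.2 kcal/mol barrier at ωB97M-V/def2-TZVP//B3LYP-D3(BJ)/def2-SVP in the gas phase, in free energy (harmonic, 1 atm), above the separated molecules. You can also read this step as a shift: going from electronic energy to free energy (harmonic, 1 atm) at B3LYP-D3(BJ)/def2-SVP in the gas phase raises the barrier, counted from the separated molecules, by 14.8 kcal/mol.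

What about the low modes? Their treatment brings you to a 31.9 kcal/mol barrier at ωB97M-V/def2-TZVP//B3LYP-D3(BJ)/def2-SVP in the gas phase, in free energy (low modes after Grimme, 1 atm), above the separated molecules.

One choice remains for you to make. The standard state says at which fixed amount of each species a free energy is counted, a set pressure for a gas and a set molar concentration for dissolved molecules. With that second convention, the harmonic treatment gives a 29.4 kcal/mol barrier at ωB97M-V/def2-TZVP//B3LYP-D3(BJ)/def2-SVP in the gas phase, in free energy (harmonic, 1 M), above the separated molecules. The low-mode treatment gives a 30.0 kcal/mol barrier at ωB97M-V/def2-TZVP//B3LYP-D3(BJ)/def2-SVP in the gas phase, in free energy (low modes after Grimme, 1 M), above the separated molecules.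

Where does the step lead? The path ends with a -2.9 kcal/mol reaction energy at B3LYP-D3(BJ)/def2-SVP in the gas phase, in electronic energy, between the minima at the two ends of the path. The calculation also gives a -8.7 kcal/mol reaction energy at ωB97M-V/def2-TZVP//B3LYP-D3(BJ)/def2-SVP in the gas phase, in electronic energy, between the minima at the two ends of the path.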